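A: Which bonds have to be made and broken in `O=C(C[S:2][O:8][CH2:5][C:6]#[CH:4])C(F)(F)F>>O=C(C[S@:2]([CH:4]=[C:6]=[CH2:5])=[O:8])C(F)(F)F`?

B: Two bonds are at stake: C4-S2 has to form and C5-O8 has to break. The step drawn here, read from left to right, is a [2,3]-sigmatropic rearrangement of a propargylic sulfenate to an allenyl sulfoxide. Read the reactant, `[CH:4]#[C:6][CH2:5][O:8][S:2]CC(=O)C(F)(F)F`, along its chain. S2 carries two single bonds, one to O8 and one to a methylene carbon that stands outside the reacting atoms. That methylene carbon is joined to a ketone carbonyl, and the carbonyl carbon bears a trifluoromethyl group. This side chain is drawn the same on both sides of the arrow. O8 links S2 to C5, a methylene carbon, and C5 is joined to C6. C6 and C4 are the two carbons of a terminal alkyne, and C4 carries the one hydrogen at that end. S2 and C4 therefore stand at the two ends of a chain of five atoms: S2, O8, C5, C6, C4. Three further bonds change as drawn. C6-C5 rises to a double bond, O8-S2 rises to a double bond, and C4-C6 drops from a triple bond to a double bond. At the saddle point the reacting atoms S2, O8, C5, C6 and C4 form a ring of five atoms. In the product, `[CH2:5]=[C:6]=[CH:4][S@:2](=[O:8])CC(=O)C(F)(F)F`, S2 bears the doubly bonded O8, the side chain and C4, and it is drawn as a stereocentre with a defined configuration. C4, C6 and C5 now make up an allene, with C4 bearing S2 and its hydrogen, and C5 as a methylene end.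

Barriers from the reactant at its lowest located minimum, in electronic energy, in the gas phase, on geometries optimised at B3LYP-D3(BJ)/def2-SVP. The barrier of this step: 21.9 kcal/mol at B3LYP-D3(BJ)/def2-SVP; 16.0 kcal/mol at B3LYP-D3(BJ)/def2-TZVP; the move, -5.9 kcal/mol. Eight of ten of the 65 steps of its class computed alike show a move between -6.0 kcal/mol and -4.3 kcal/mol, with a median of -5.2 kcal/mol: this step lies inside that span. What to allow for on a next step of this class computed alike: 0.9 kcal/mol around the barrier at B3LYP-D3(BJ)/def2-SVP with the class's median added, as in eight of ten or more of these steps. On this step itself 21.9 kcal/mol with the median added gives 16.7 kcal/mol, 0.7 kcal/mol from the 16.0 kcal/mol at B3LYP-D3(BJ)/def2-TZVP: within that allowance; taken as it is, the barrier at B3LYP-D3(BJ)/def2-SVP misses that at B3LYP-D3(BJ)/def2-TZVP by 5.9 kcal/mol; this step is itself among the 65 steps counted.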